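Which bonds change in this step, and how far does its barrier depend on the calculation behind it?

Look at what sits on the reacting atoms in `C/[CH:2]=[CH:3]/[CH-:5][N+:9]#[C:1]c1ccncc1>>C[C@H:2]1[CH:3]=[CH:5][N:9]=[C:1]1c1ccncc1`. As drawn, from left to right, this step is a 1,5-electrocyclisation of a C-vinyl nitrile ylide. C1, at one end of the open chain, carries a pyridine ring, attached through the ring carbon opposite the pyridine nitrogen. C2, at the other end, carries a methyl group and one hydrogen. Three atoms lie between them: C1 is triple-bonded to N9, N9 is bonded to C5, C5 is bonded to C3, and C3 is double-bonded to C2. The formal charges stand on neighbouring atoms, plus on N9 and minus on C5. The new bond is C1-C2, and it closes a five-membered ring of C1, C2, C3, C5 and N9. C3-C2 drops to a single bond, C5-C3 rises to a double bond, and the triple bond C1-N9 becomes a double bond. The product carries no formal charge. C2 is now a saturated ring carbon and a stereocentre as drawn, bearing its methyl group and hydrogen, and C1 bears the pyridine ring.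

Electronic energies in the gas phase, barriers from the reactant at its lowest located minimum; both levels on geometries from B3LYP-D3(BJ)/def2-SVP. At M06-2X/def2-TZVP this step's barrier is 12.9 kcal/mol, at ωB97M-V/def2-TZVP 9.1 kcal/mol: a move by -3.8 kcal/mol. The moves of 145 steps computed alike in its class have the median -3.0 kcal/mol; the middle eight tenths reach from -3.4 kcal/mol to -2.6 kcal/mol: this step lies under the lower end of that span. Take what M06-2X/def2-TZVP gives for the barrier of a next step computed alike, add the class's median, and the result estimates the ωB97M-V/def2-TZVP barrier within an allowance of 0.4 kcal/mol: the sum lay that near in eight of ten or more of the steps counted. Left as they are, this step's two barriers are 3.8 kcal/mol apart; counting the median in, the sum is 9.9 kcal/mol, the distance 0.8 kcal/mol: outside the allowance. The 145 steps counted do not include this step.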